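Let us begin with what you can read straight off the drawing. One molecule is `[CH:6]#[C:2]c1cccc(C#N)c1`: a benzene ring with a cyano group on one carbon and, meta to it, an ethynyl group. The two carbons of that triple bond are C2 and C6. C2 is the one bonded to the ring, and C6 is the terminal carbon with its own hydrogen. The other molecule is `C[S:7][OH:1]`. There S7 carries a methyl group and O1, and O1 carries H1, the hydrogen that moves.

Here is the step as drawn, with the labels in place: `N#Cc1cccc([C:2]#[CH:6])c1.C[S:7][OH:1]>>C[S@:7](/[CH:6]=[CH:2]/c1cccc(C#N)c1)=[O:1]`. The step drawn here, read from left to right, is a syn addition of a sulfenic acid to an alkyne over five centres, giving the vinyl sulfoxide.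

Now compare the two sides. C2-H1 forms and C6-S7 forms, so two bonds form, and O1-H1 breaks. C2-C6 is drawn triple on the left and double on the right, and the sulfur-oxygen bond is drawn single on the left and double on the right. The five atoms to watch are H1, O1, S7, C6 and C2.

That leaves what the drawing cannot tell you: where the transition state lies, how high it stands, and whether the bonds change together or one after the other. Two conventions come in here. Unless the sentence names something else, read every energy as electronic energy at B3LYP-D3(BJ)/def2-SVP in the gas phase and every barrier as measured from the complex of the two partners. Also, the bond orders are of Wiberg's kind, in the IAO basis.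

Let us walk the path from the reactant end. Keep your eye on H1 with O1 and C2, and on S7 with C6. At 2% of the stretch of the path in which the bonds change, the electronic energy at B3LYP-D3(BJ)/def2-SVP in the gas phase is 9.9 kcal/mol above the complex of the two partners, with C2-H1 at 1.98 Å (bond order 0.06), C6-S7 at 2.85 Å (0.07), O1-H1 at 0.99 Å (0.80).

Where does the transition state lie? The transition state lies at 50% of the stretch of the path in which the bonds change. And how high is it? In the calculation the climb comes out as an 18.2 kcal/mol barrier at B3LYP-D3(BJ)/def2-SVP in the gas phase, in electronic energy, above the complex of the two partners, and beside it stands a 20.0 kcal/mol barrier at ωB97M-V/def2-TZVP//B3LYP-D3(BJ)/def2-SVP in the gas phase, in electronic energy, above the complex of the two partners. How far have the bond changes come there? Judged by how far the bond changes have come at the transition state, 38% on average (under 40% early, over 60% late), the transition state is early; the per cent of the stretch says where it lies on the way, which is another measure.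

Now take the hydrogen. Do O1-H1 and C2-H1 change together or one after the other? Along the path O1-H1 and C2-H1 change together. And how do those two bonds compare at the transition state? At the transition state, O1-H1 and C2-H1 are about equally far along. Where does C6-S7, the other new bond, stand on this stretch? C6-S7 is half changed at 51% of the stretch of the path in which the bonds change. Along the path the bonds change in one stage.

Further along the path, look again at the same atoms: H1 with O1 and C2, and S7 with C6. At 76% of the stretch of the path in which the bonds change, the electronic energy at B3LYP-D3(BJ)/def2-SVP in the gas phase is 0.6 kcal/mol below the complex of the two partners, with C2-H1 at 1.11 Å (bond order 0.81), C6-S7 at 2.06 Å (0.74), O1-H1 at 1.71 Å (0.10). From the point at 76% of that stretch the energy has 16.6 kcal/mol yet to fall to the minimum at the product end of the path. The whole step has a reaction energy of -17.2 kcal/mol at B3LYP-D3(BJ)/def2-SVP in the gas phase, in electronic energy, between the minima at the two ends of the path. A basis as small as def2-SVP describes oxidised sulfur poorly. B3LYP-D3(BJ)/def2-SVP puts this step's reaction energy too high: on the same geometries ωB97M-V/def2-TZVP gives -25.6 kcal/mol.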